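Start with the drawing, `CC(=O)OC[C:9]([C-:5](C#N)[N+:1](C1CC1)=[CH2:4])=[O:3]>>CC(=O)OC[C:9]1=[C:5](C#N)[N:1](C2CC2)[CH2:4][O:3]1`, and place the groups. N1 carries the positive formal charge, a cyclopropyl group and the methylene end C4, joined to it by a double bond. Next to it sits C5, with the negative formal charge and a cyano group. C5 is also bonded to the carbonyl carbon C9, which holds the oxygen O3 and a methylene carrying the ester group.

The step drawn here, read from left to right, is a ring closure of an acyl azomethine ylide to a 4-oxazoline.

Going from left to right, one new bond has to appear: C4-O3 forms. In the same step, C5-C9 rises to a double bond, N1-C4 drops to a single bond and C9-O3 drops to a single bond. The product has a five-membered ring made of O3, C9, C5, N1 and C4, with the cyclopropyl group still on N1 and the cyano group still on C5.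

The saddle point and the minima on both sides were optimised at B3LYP-D3(BJ)/def2-SVP, and every other level here is a single point on those geometries. How high is the climb to the ring? Does closing it release energy? And how far do these numbers differ from level to level?

For what comes next, the level is B3LYP-D3(BJ)/def2-SVP in the gas phase, the energies are given in electronic energy and a barrier is counted from the reactant at its lowest located minimum, unless something else is named. The climb comes out as a barrier that comes to 6.1 kcal/mol in electronic energy above the reactant at its lowest located minimum at B3LYP-D3(BJ)/def2-SVP in the gas phase. The ring closure carries a reaction energy of -5.4 kcal/mol in electronic energy between the reactant and the product, each at its lowest located minimum at B3LYP-D3(BJ)/def2-SVP in the gas phase.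

The geometry's own level includes a dispersion term. Dropping that term leaves the basis set in place. That gives a barrier that comes to 8.2 kcal/mol in electronic energy above the reactant at its lowest located minimum at B3LYP/def2-SVP//B3LYP-D3(BJ)/def2-SVP in the gas phase. The ring closure then carries a reaction energy of -6.3 kcal/mol in electronic energy between the reactant and the product, each at its lowest located minimum at B3LYP/def2-SVP//B3LYP-D3(BJ)/def2-SVP in the gas phase. At B3LYP-D3(BJ)/def2-SVP, in electronic energy, the D3(BJ) dispersion term lowers the barrier, counted from the reactant at its lowest located minimum, by 2.1 kcal/mol.

Next come two levels that share one functional and differ in basis set. One of them yields a barrier that comes to 6.0 kcal/mol in electronic energy above the reactant at its lowest located minimum at ωB97X-D/6-311+G(d,p)//B3LYP-D3(BJ)/def2-SVP in the gas phase. For the ring closure, it yields a reaction energy of -9.8 kcal/mol in electronic energy between the reactant and the product, each at its lowest located minimum at ωB97X-D/6-311+G(d,p)//B3LYP-D3(BJ)/def2-SVP in the gas phase. With B3LYP-D3(BJ)/def2-SVP as the reference, ωB97X-D/6-311+G(d,p)//B3LYP-D3(BJ)/def2-SVP moves the barrier, counted from the reactant at its lowest located minimum, by no more than 0.1 kcal/mol, in electronic energy in the gas phase: the two values count as about the same.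

The second basis set brings a barrier that comes to 6.0 kcal/mol in electronic energy above the reactant at its lowest located minimum at ωB97X-D/def2-TZVP//B3LYP-D3(BJ)/def2-SVP in the gas phase. The ring closure comes with a reaction energy of -10.5 kcal/mol in electronic energy between the reactant and the product, each at its lowest located minimum at ωB97X-D/def2-TZVP//B3LYP-D3(BJ)/def2-SVP in the gas phase. With B3LYP-D3(BJ)/def2-SVP as the reference, ωB97X-D/def2-TZVP//B3LYP-D3(BJ)/def2-SVP moves the barrier, counted from the reactant at its lowest located minimum, by no more than 0.1 kcal/mol, in electronic energy in the gas phase: the two values count as about the same.

One further functional remains, taken with that second basis set. It assigns the step a barrier that comes to 4.6 kcal/mol in electronic energy above the reactant at its lowest located minimum at ωB97M-V/def2-TZVP//B3LYP-D3(BJ)/def2-SVP in the gas phase. The ring closure has a reaction energy of -12.0 kcal/mol in electronic energy between the reactant and the product, each at its lowest located minimum at ωB97M-V/def2-TZVP//B3LYP-D3(BJ)/def2-SVP in the gas phase. With B3LYP-D3(BJ)/def2-SVP as the reference, ωB97M-V/def2-TZVP//B3LYP-D3(BJ)/def2-SVP gives a barrier, counted from the reactant at its lowest located minimum, that is 1.5 kcal/mol lower, in electronic energy in the gas phase.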